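The reacting atoms can be read off the drawn reaction `C(C)OC(=O)c1nc(N)nc2n[n:7]([CH2:9]C(C)(C)C)cc21.c1cc2c(C([N:8]([O:6])C2=O)=O)cc1>>n1c(c2c[n:7]([CH:9]C(C)(C)C)nc2nc1N)C(=O)OCC.[N:8]1([OH:6])C(c2ccccc2C1=O)=O`: C9 is a methylene carbon bonded to the ring nitrogen N7 and to a tert-butyl group, and O6 is the oxygen on N8 of the phthalimide oxyl, with two carbonyl groups flanking N8. H9-O6 forms and C9-H9 breaks. In kind, the step is a hydrogen atom transfer to the phthalimide N-oxyl radical.

The forecaster reasoned that the new oxygen-hydrogen bond would be only moderately strong because delocalisation over nitrogen and oxygen should stabilise the oxyl. It reasoned that the carbon-hydrogen bond would be fairly strong, and it thought the ring nitrogen would activate that bond only weakly. The forecaster assumed that the lone pair of N7 would be tied up in the ring. The forecaster argued that the fused pyrimidine and the ester group should make that ring electron-poor, so the radical at C9 should gain only modest stabilisation. The forecaster judged the oxyl to be electrophilic and expected weak polar assistance. The tert-butyl group should limit the approach of the oxygen. The two flat partners should stack, and the forecaster reasoned that lining up carbon, hydrogen and oxygen would give up part of that contact and raise the barrier. The step should be somewhat uphill, and the forecaster concluded that H9 should stand past the midpoint in a slightly late transition state.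

The saddle point shows H9-O6 at 1.20 Å and C9-H9 at 1.34 Å at the saddle. The forecast of 1.18 Å for H9-O6 was 0.02 Å too short. The guess of 1.32 Å for C9-H9 lay 0.02 Å too short. The bond from the ring to the reacting carbon shows an N7-C9 separation of 1.46 Å at the reactant end of the path, an N7-C9 distance of 1.41 Å at the transition state and an N7-C9 distance of 1.36 Å at the product end of the path. The nitrogen-oxygen bond of the oxyl shows an N8-O6 distance of 1.25 Å in the path's first minimum, an N8-O6 distance of 1.32 Å in the transition structure and an N8-O6 distance of 1.37 Å at the path's end.

The scale is gas-phase electronic energy, from the complex of both partners. The origin of the energies and geometries is OrbMol v2, a neural network potential. The potential imitates ωB97M-V/def2-TZVPD. A small network taught on like steps at the potential's target DFT level corrected each electronic energy. The calculation puts the step at a barrier that comes to 25.3 kcal/mol. The blind forecast of 16.0 kcal/mol for the barrier came out 9.3 kcal/mol too low. The balance of the step is an energy change of 13.5 kcal/mol from start to end of the path, with the products together as one complex. The barrier starts from a single arrangement and conformer of the partners, and a lower one is not ruled out. The electronic energies contain no zero-point energy, and a hydrogen moves in this step.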